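Two bonds have to be made in the step `FC(F)(F)/[CH:2]=[CH:6]/[CH:5]=[CH2:7].c1cc(C[CH:8]=[O:9])co1>>FC(F)(F)[C@H:2]1[CH:6]=[CH:5][CH2:7][C@H:8](Cc2ccoc2)[O:9]1`: C7-C8 and C2-O9. No bond has to be broken outright, yet the drawing also demands a reshuffling of the others. C8-O9 drops to a single bond. C6-C2 drops to a single bond, and so does C7-C5, while C5-C6 rises to a double bond. C2 carries the trifluoromethyl group, and C8 carries a methylene group joined to a furan ring. Read around the new ring of the product, the atoms run O9, C2, C6, C5, C7 and C8. The saddle point is exo, and its reacting atoms form a ring of six atoms.

The step drawn here, read from left to right, is a hetero-Diels-Alder reaction of a diene with a heterodienophile.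

Now to the height of this step. Which number deserves the name of barrier? From which starting point is it counted, and how far does it move when the same structures are evaluated by other methods?

What follows is electronic energy at ωB97M-V/def2-TZVP on geometries from B3LYP-D3(BJ)/def2-SVP in the gas phase, with each barrier counted from the separated molecules, wherever nothing else is named. For this step the calculation arrives at a barrier that comes to 26.2 kcal/mol above the separated molecules, in electronic energy at ωB97M-V/def2-TZVP//B3LYP-D3(BJ)/def2-SVP in the gas phase.

That figure takes the separated molecules as its zero. The two molecules also form a complex, a minimum at the reactant end of the path, and this minimum is a starting point of its own. From it, the step faces a barrier that comes to 28.6 kcal/mol above the complex of the two partners, in electronic energy at ωB97M-V/def2-TZVP//B3LYP-D3(BJ)/def2-SVP in the gas phase.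

The distance between the two zeros has a value of its own. Counted from the complex of the two partners the barrier in electronic energy at B3LYP-D3(BJ)/def2-SVP in the gas phase is 4.5 kcal/mol higher than counted from the separated molecules. One caution: in a basis of this size each partner borrows the other's basis functions once the two are close, which lowers the complex and the transition state by a few kcal/mol against the separated molecules (basis-set superposition).

Now the zero stays at the separated molecules, the structures stay as they are, and only the method of evaluating the energy changes. Keeping the structures of the saddle point and of the minima on both sides as B3LYP-D3(BJ)/def2-SVP gave them, the barrier in electronic energy above the separated molecules in the gas phase is 20.2 kcal/mol at B3LYP-D3(BJ)/def2-SVP, 25.3 kcal/mol at B3LYP-D3(BJ)/def2-TZVP, 18.3 kcal/mol at PBE0-D3(BJ)/def2-SVP, 26.2 kcal/mol at ωB97X-D/6-311+G(d,p) and 26.2 kcal/mol at ωB97M-V/def2-TZVP.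

Each of the other methods can then be set against the one that produced the geometries. With the functional kept, set against B3LYP-D3(BJ)/def2-SVP, B3LYP-D3(BJ)/def2-TZVP//B3LYP-D3(BJ)/def2-SVP raises the barrier, counted from the separated molecules, by 5.1 kcal/mol; both barriers are in electronic energy in the gas phase. With the basis kept, set against B3LYP-D3(BJ)/def2-SVP, PBE0-D3(BJ)/def2-SVP//B3LYP-D3(BJ)/def2-SVP lowers the barrier, counted from the separated molecules, by 1.9 kcal/mol; both barriers are in electronic energy in the gas phase. With both changed, set against B3LYP-D3(BJ)/def2-SVP, ωB97X-D/6-311+G(d,p)//B3LYP-D3(BJ)/def2-SVP raises the barrier, counted from the separated molecules, by 6.0 kcal/mol; both barriers are in electronic energy in the gas phase.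

Where does the step lead? It ends in the ring `FC(F)(F)[C@H]1C=CC[C@H](Cc2ccoc2)O1`. The step has a reaction energy of -26.3 kcal/mol between the minima at the two ends of the path, in electronic energy at ωB97M-V/def2-TZVP//B3LYP-D3(BJ)/def2-SVP in the gas phase. The same two minima show a reaction energy of -23.7 kcal/mol between the minima at the two ends of the path, in electronic energy at B3LYP-D3(BJ)/def2-SVP in the gas phase.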